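`C/[N+:2]([CH2-:9])=[CH:1]/[C:8](C)=O.FC(F)(F)[C:4]#[CH:10]>>C[N:2]1[CH2:9][CH:10]=[C:4](C(F)(F)F)[C@@H:1]1[C:8](C)=O`

`C/[N+:2]([CH2-:9])=[CH:1]/[C:8](C)=[O:7].Cl[C:4]#[CH:10]>>C[N:2]1[CH2:9][CH:10]=[C:4](Cl)[C@@H:1]1[C:8](C)=[O:7]`

The pair shown is made of two reactions of a single class: from left to right as drawn, a 1,3-dipolar cycloaddition of an azomethine ylide to an alkyne each time.

One group separates the two reactions: the trifluoromethyl member carries a trifluoromethyl group on C4, and the chloro member carries a chlorine atom there. The left-hand side of each reaction holds two molecules. One is the same azomethine ylide in both members, with a negative formal charge on its methylene end C9, a positive formal charge on N2, and a double bond from N2 to C1, which bears the acetyl group. The other is a terminal alkyne, whose triple bond joins C4 to C10, with a hydrogen atom on C10. The right-hand side of each reaction is one uncharged molecule, a five-membered ring that contains one nitrogen atom. Two bonds are new on that side: C1-C4 forms and C9-C10 forms. Of the bonds on the left-hand side, none is gone: C4-C10, a triple bond on the left, is a double bond on the right, and the double bond at N2 is a single bond on the right. The changed group sits directly on C4 on both sides, an atom whose bonds change: on the left at one end of the triple bond, on the right on a ring carbon that holds the new bond C1-C4.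

The reaction energies compared are electronic ones, from the single level B3LYP-D3(BJ)/def2-SVP; reactants and products keep their gas-phase structures, and the solvent model is applied to these in a single-point calculation; reaction energies are ranked with their signs, the more negative being the lower, and not ranked at 1.0 kcal/mol or less apart; right-hand side less left-hand side, taken between the separate, relaxed molecules of the two sides: that is either member's reaction energy.

In the gas phase the trifluoromethyl member shows a reaction energy of -76.3 kcal/mol, the chloro member one of -74.0 kcal/mol; the two differ by 2.3 kcal/mol, with the trifluoromethyl member the lower.

The trifluoromethyl member has a reaction energy of -73.7 kcal/mol in a conductor-like polarizable continuum model of toluene, the chloro member one of -71.3 kcal/mol: a difference of 2.4 kcal/mol, and the trifluoromethyl member lies lower.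

Run the chloro member's reaction forwards and the trifluoromethyl member's backwards, on paper: the energy of that exchange is the chloro member's reaction energy less the trifluoromethyl member's.

The trifluoromethyl member's reaction energy shifts by +2.6 kcal/mol between the gas phase and the conductor-like model of toluene; the chloro member's shifts by +2.7 kcal/mol; the difference between the two changes by 0.1 kcal/mol, from +2.3 kcal/mol to +2.4 kcal/mol.

In this class, where 545 pairs of 374 reactions are counted, a reaction energy shifts by 2.3 kcal/mol in the median, a difference by 0.4 kcal/mol (sizes only); eight in ten differences change by 0.8 kcal/mol at most; ranking is possible in the gas phase for 468 pairs: in the conductor-like model of toluene the ranking comes out the same in 462, opposite in none, too close to call in 6; this pair is part of that count.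

For one more pair from the class, estimate the difference in the conductor-like model of toluene by the one in the gas phase; eight times out of ten the two lie within 0.8 kcal/mol; of the 468 ranked pairs the ranking survives in 462; single reaction energies are shifted at least twice as much, 2.3 kcal/mol against 0.4 kcal/mol in the median; the 0.8 kcal/mol reflects how the differences scatter, not how accurate the continuum model is.

For this pair the rule is off by 0.1 kcal/mol, a miss within the 0.8 kcal/mol that covers eight pairs in ten; the ranking is the same both times: the trifluoromethyl member lies lower in the gas phase and in the conductor-like model of toluene.

How often such an estimate holds was counted on some computed cases of the class; for further cases it may hold less often.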